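Student: When `CCCN` hands two hydrogens to `C=CO`, where along the path do the four bonds to hydrogen change, and how high is the climb?

Start with what the drawn structures tell you. The labelled reaction is `O[CH:4]=[CH2:3].C[CH2:1][CH2:6]N>>C/[CH:1]=[CH:6]/N.O[CH2:4][CH3:3]`. In the amine, C6 carries the amino group and the hydrogen H6. Its neighbour C1 carries a methyl group and the hydrogen H1. In the enol, C4 carries the hydroxyl group, and C3 is the methylene end of the double bond. On the product side the former H6 sits on C4 and the former H1 sits on C3, giving `[CH3:3][CH2:4]O`, while the amine has become `C/[CH:1]=[CH:6]/N`. Reading off the changes: C4-H6 forms, C3-H1 forms, H6-C6 breaks and H1-C1 breaks. C6-C1 rises to a double bond, and C4-C3 drops to a single bond. The reacting atoms C1, H1, C3, C4, H6 and C6 form a ring of six atoms at the transition state.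

Somebody who saw only these structures made a forecast. The forecaster reasoned that the nitrogen lone pair would steady a positive charge growing on C6, so that H6 should leave C6 as a hydride. It thought that the hydroxyl group would polarise the enol, so that C4 should accept the hydride and C3 should take up H1 as a proton. From this the forecaster expected H6-C6 to change before C3-H1. It pictured a path in two stages through one saddle point, with the transfer of H1 expected to finish on the far side. The forecaster judged the overall energy change to be near neutral, so it expected a central transition state. It assumed that such double transfers would cost a great deal when unsubstituted, but it expected the amino group and the oxygen-bearing carbon to ease the climb.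

Now walk the path. Two conventions come before any number. On energies, unless something else is named, an energy here is an electronic energy at B3LYP-D3(BJ)/def2-SVP in the gas phase, and a barrier is counted from the complex of the two partners. On bonding, the bond orders are of Wiberg's kind, in the IAO basis.

Look at the four bonds to hydrogen near the reactant end: at 4% of the stretch of the path in which the bonds change the electronic energy at B3LYP-D3(BJ)/def2-SVP in the gas phase is 23.3 kcal/mol above the complex of the two partners, with C4-H6 at 1.85 Å (bond order 0.06), C3-H1 at 1.89 Å (0.06), H6-C6 at 1.10 Å (0.88), H1-C1 at 1.12 Å (0.89).

Next go to the top of the profile, where the calculation has a barrier of 50.9 kcal/mol in electronic energy above the complex of the two partners at B3LYP-D3(BJ)/def2-SVP in the gas phase. On the same geometry, a second treatment of the energy yields a barrier of 58.7 kcal/mol in electronic energy above the complex of the two partners at ωB97M-V/def2-TZVP//B3LYP-D3(BJ)/def2-SVP in the gas phase. Regarding the height, the blind forecast of 42.0 kcal/mol for the barrier in electronic energy above the complex of the two partners at B3LYP-D3(BJ)/def2-SVP in the gas phase was 8.9 kcal/mol too low.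

Where on the path does that top lie? The blind forecast that the transition state would be central holds: judged by how far the bond changes have come, the transition state is central.

Then comes the question of sequence among the bonds: the forecast that H6-C6 would change before C3-H1 along the path stays open: the calculation does not settle it. As to the number of stages, the forecast that the path would run in two stages does not hold: the path has a single stage.

Finally, look at the same four contacts near the product end, with the former H6 now on C4 and the former H1 on C3: at 97% of the stretch of the path in which the bonds change the electronic energy at B3LYP-D3(BJ)/def2-SVP in the gas phase is 17.4 kcal/mol above the complex of the two partners, with C4-H6 at 1.10 Å (bond order 0.89), C3-H1 at 1.09 Å (0.90), H6-C6 at 1.88 Å (0.05), H1-C1 at 1.88 Å (0.06).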